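The step to think through is `COc1ccc([C:2]#[N+:8][N-:9][C:1](C(F)(F)F)=[CH2:3])cc1>>COc1ccc([C:2]2=[N:8][N:9]=[C:1](C(F)(F)F)[CH2:3]2)cc1`. C2 carries a benzene ring that bears a methoxy group, and it is triply bonded to N8, which has a positive formal charge. The neighbouring N9 has a negative formal charge and is joined to C1. C1 holds a trifluoromethyl group and is doubly bonded to C3, a methylene end with two hydrogens.

As drawn, from left to right, this step is a 1,5-electrocyclisation of an N-vinyl nitrile imine.

Which bonds have to change? As drawn, C2-C3 is the new bond, and it joins the two ends of the chain. C2-N8 drops to a double bond. C1-C3 drops to a single bond. N9-C1 rises to a double bond. The product holds a five-membered ring.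

How close have the two ends of the chain come at the transition state? The optimised saddle point has C2-C3 measuring 2.37 Å at the transition state. In the finished ring there is C2-C3 measuring 1.51 Å at the product end of the path.

How far has the new bond come in electronic terms? The bond orders are of Wiberg's kind, in the IAO basis and the charges are IAO charges, at B3LYP-D3(BJ)/def2-SVP. The saddle point has a bond order of 0.34 for C2-C3 at the transition state, and C2-C3 has covered 28% of the way to its product bond order. This is an early transition state.

What of N9-C1, C2-N8 and C1-C3 at that same point? The saddle point has a bond order of 1.35 for N9-C1 at the transition state, a bond order of 1.97 for C2-N8 and a bond order of 1.52 for C1-C3.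

Does either carbon of the new bond change its charge on the way to the saddle point? For C2, the calculation has 0.06 e on C2 at the reactant end of the path and 0.06 e on C2 at the transition state. For the methylene end, it has -0.37 e on C3 at the reactant end of the path and -0.37 e on C3 at the transition state.

Does the path pause anywhere between the open chain and the ring? The path runs in one stage.

How high is the climb to the saddle point? What follows is electronic energy at ωB97M-V/def2-TZVP on geometries from B3LYP-D3(BJ)/def2-SVP in the gas phase, with each barrier counted from the minimum at the reactant end of the path, wherever nothing else is named. The calculation gives a barrier of 14.8 kcal/mol in electronic energy above the minimum at the reactant end of the path at ωB97M-V/def2-TZVP//B3LYP-D3(BJ)/def2-SVP in the gas phase.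

And where does the step end, once the ring has closed? The computed step ends with a reaction energy of -47.1 kcal/mol in electronic energy between the minima at the two ends of the path at ωB97M-V/def2-TZVP//B3LYP-D3(BJ)/def2-SVP in the gas phase.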